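Begin with the bonds that form and break, in the meeting of a brominated pyrazolotriazine with a copper complex: `Cc1ncn2nc(-c3ccccc3)[c:2]([Br:1])c2n1.[Cu:4]<-1([N:3]2C(CCC2)=[O:5])<-[NH:6](C)CC[NH]1C>>[Cu:4]<-1([N:3]2CCCC2=[O:5])(<-[NH:6](CC[NH]1C)C)([c:2]1c(-c2ccccc2)nn2cnc(C)nc21)[Br:1]`. As the drawing has it, Cu4-C2 and Cu4-Br1 form while C2-Br1 breaks. In kind, the step is an oxidative addition of an aryl halide to a neutral copper complex.

Now read the partners. The organic partner is a pyrazole ring fused to a triazine ring; C2 belongs to the pyrazole ring and carries Br1, a phenyl group sits on the neighbouring ring carbon, and a methyl group sits on the triazine ring. Coordinates and energies were obtained with OrbMol v2 (a neural network potential).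

What sits on the metal? In the starting complex Cu4 bears dimethylethylenediamine and a deprotonated pyrrolidinone. You find N3 in the pyrrolidinone ring, with O5 as its carbonyl oxygen, while H6 sits on an amine nitrogen of the diamine.

The drawing leaves you some questions. Where do the partners lie? At the start the two drawn molecules make up a single complex. Do they already touch through the metal? At the start the aryl halide lies beside the complex and is not bound to Cu4, so the barrier holds its whole approach. Which spin state does the copper complex carry? The complex was computed as a singlet throughout.

Now follow the shape through the three points. What happens to the bond being broken? C2-Br1 is 2.24 Å at the saddle, against 1.87 Å before the step and 2.99 Å after the step. How does the metal take hold of the ring carbon? At the saddle point Cu4-C2 is 2.01 Å, after the step 1.88 Å. And how does it take hold of the bromine? Cu4-Br1 passes from 2.38 Å at the saddle point to 2.35 Å after the step. Turn to the angles at the metal: at the saddle point the angle C2-Cu4-Br1 is 61°, after the step 90°. The angle N3-Cu4-C2 is 94° in the transition state and 84° after the step. What of the bond from the metal to the pyrrolidinone? Cu4-N3 moves from 2.02 Å at the saddle to 1.90 Å after the step. Does the amine hydrogen reach the carbonyl oxygen? The distance H6···O5 is 3.2 Å before the step, 1.8 Å in the transition state and 2.0 Å after the step.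

Last come the energies. OrbMol v2 aims to copy ωB97M-V/def2-TZVPD, and a small network taught at this level on similar steps corrected its electronic energies. Zero-point energy is left out of the electronic energies. The measure is gas-phase electronic energy, from the starting minimum, where nothing else is named. What does the climb cost you? The step carries a 21.9 kcal/mol barrier in electronic energy. The barrier starts from a single arrangement and conformer of the partners, and a lower one is not ruled out. Where does it finish? The end lies 10.2 kcal/mol above the start in electronic energy. The thermal terms stem from the potential without the correction. On that footing, the step carries a free energy barrier of 20.9 kcal/mol at 298 K and one atmosphere (low modes treated after Grimme). In free energy at 298 K, the end minus the start is 10.1 kcal/mol. One nitrogen of the chelating ligand is held only loosely by copper once this step has ended.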